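`CCC(CC)[S@@H+:2][Si-:5](C)C`

Which bonds change in this step, and how far is its reaction energy corrected between two kinds of energy? A carbon bearing two ethyl groups sits on S2 and two methyl groups sit on Si5 in the reaction `CCC(CC)[S@@H+:2][Si-:5](C)C>>CCC(CC)[S:2][SiH:5](C)C`. The step drawn here, read from left to right, is a shift of a hydrogen from sulfur to silicon in the Lewis adduct of a silylene with a single thiol molecule, the second half of the insertion into the S-H bond, computed in the gas phase. On the left stands `CCC(CC)[SH+:2][Si-:5](C)C`, a single molecule with a formal positive charge on S2 and a formal negative charge on Si5; H2 is bonded to S2. On the right stands `CCC(CC)[S:2][SiH:5](C)C`, a single molecule and an isomer of the reactant, with the former H2 bonded to Si5. The new bond on the product side is Si5-H2, and the bond that is gone is S2-H2. Sulfur S2 has three bonds in the reactant and two in the product; silicon Si5 has three bonds in the reactant and four in the product. Both formal charges are absent from the product as drawn. In this class one molecule becomes another; each reaction energy is the difference between the reactant and the product, each at its lowest located minimum: what the product side has, less what the reactant side has; the level is B3LYP-D3(BJ)/def2-SVP in the gas phase, for geometries and harmonic frequencies too. In electronic energy the reaction energy is -53.2 kcal/mol, with zero-point energy -52.3 kcal/mol: this step's correction comes to +0.9 kcal/mol. Zero-point energy is what vibrations hold even at absolute zero, and the correction is its change from the reactant side to the product side; no molecule is gained or lost here, so the correction reflects stiffer or softer vibrations, not more or fewer of them. Over 17,607 computed steps of every class in which one molecule becomes another (up to 26 non-hydrogen atoms), the correction has a median of 0.0 kcal/mol, and four in five lie between -0.9 kcal/mol and +1.9 kcal/mol; so the rule by the count of molecules reads, for a step of no known class: its electronic reaction energy unchanged, with 1.9 kcal/mol as the margin. Within the class, over 141 counted steps, the correction has its median at +0.8 kcal/mol; +0.7 kcal/mol to +1.0 kcal/mol holds four of five; the step told here stands inside that range. To estimate the reaction energy with zero-point energy of a further step of this class, add 0.8 kcal/mol to its electronic reaction energy and allow a margin of 0.2 kcal/mol (how far that range reaches from its median: at least four in five of the counted steps stay within that margin); the margins told here describe the correction's spread, not the reaction energy's accuracy. Worked on this step, the rule by the count of molecules keeps -53.2 kcal/mol; the calculation has -52.3 kcal/mol; the two lie 0.9 kcal/mol apart, inside the count's margin of 1.9 kcal/mol. The class's rule yields -53.2 kcal/mol plus 0.8 kcal/mol, that is -52.4 kcal/mol, and leaves 0.1 kcal/mol to the computed -52.3 kcal/mol: inside the class's margin of 0.2 kcal/mol; the nearer estimate is the class's.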